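The forecaster in this case could see the structures, the bonds that change, the level, the medium and the question asked; it could see none of the calculated numbers. The step placed before it is `[c:8]12[cH:4][cH:6]c(NS(=O)(C)=O)cc1S(=O)(C(=C(N2)C1C(N([C@H](C=1O)C(C)(C)C)Cc1ccc(cc1)F)=O)C(N)=O)=O.F[C:7](F)F>>C1(N([C@H](C(O)=C1C1N[C:8]2[C@@H:4]([CH:6]=C(NS(C)(=O)=O)C=C2S(=O)(=O)C=1C(N)=O)[C:7](F)(F)F)C(C)(C)C)Cc1ccc(F)cc1)=O`. The drawing shows an addition of a small carbon radical to a ring carbon of a six-membered aromatic ring. In the substrate C4 is a ring carbon that bears one hydrogen and is bonded to C6 and C8. In the product C4-C7 is a new bond, C4 bears both the hydrogen and the trifluoromethyl group, and C8 carries the unpaired electron as drawn.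

The forecaster reasoned that the electrophilic radical would add to C4 and give a cyclohexadienyl radical. It thought that a carbon bearing only hydrogen would be easy to reach. The unpaired electron should sit on C8 next to the amine nitrogen, and the forecaster mistakenly thought that it should spread onto the ring carbons bearing the sulfonyl group and the sulfonamide nitrogen; those are meta to C4, and it spreads instead onto C6 and the CH para to C4. From that mistaken premise the forecaster argued that two nitrogen lone pairs would stabilize this adduct radical, though only the amine nitrogen sits on a carbon that shares the unpaired electron. The amine was expected to raise the electron density at C4 to suit the polar demand of the radical. The sulfone and the vinylogous acceptor system should withdraw some of that density, but the forecaster judged the ring at least as reactive as simple benzene. An electronic cost should remain from beginning to disrupt the aromatic ring. Long-range attraction between the radical and this large substrate should lower the saddle point further. The forecaster concluded that a positive barrier would remain, though it allowed that the value could approach zero. It inferred an early transition state from the low barrier and strong exothermicity, and it expected C4-C7 to stay far beyond its final length with C4 only slightly pyramidalized.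

The zero is the isolated molecules, in gas-phase electronic energy. The source of both geometries and energies is the neural network potential OrbMol v2. The addition comes with a reaction energy of -25.2 kcal/mol, between the separate, relaxed molecules of the two sides. Attack of the trifluoromethyl radical on C4 has a barrier of 2.1 kcal/mol. The blind forecast of 2.5 kcal/mol for the barrier came out 0.4 kcal/mol too high. The barrier belongs to one initial conformer.

In the ring around C4, the optimised structures show C4-C8 measuring 1.40 Å at the start of the path, a C4-C8 distance of 1.43 Å in the transition state and a C4-C8 distance of 1.51 Å at the path's product end. The neighbouring ring bond has C6-C4 measuring 1.37 Å at the reactant end, a C6-C4 distance of 1.40 Å in the transition state and a C6-C4 distance of 1.50 Å at the end of the path. The new bond between the radical carbon and the ring shows C4-C7 measuring 1.54 Å at the path's end and a C4-C7 distance of 2.22 Å at the saddle point. The forecast of 2.35 Å for C4-C7 proved 0.13 Å too long. The potential mimics ωB97M-V in def2-TZVPD. To agree with DFT on like steps, the energy of the separated reactants was raised by four tenths of a kcal/mol.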